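Let us start with the ring of atoms in which the bonds change. Follow it with your finger in the reactant `CC(C)O[C@H:7]([O:9][CH:6]=[CH2:1])[CH:4]=[CH2:2]`: C1, C6, O9, C7, C4, C2. That is a chain of six atoms with an open gap between its two methylene ends, C1 and C2. What has to happen to reach `CC(C)O/[CH:7]=[CH:4]\[CH2:2][CH2:1][CH:6]=[O:9]`? C1-C2 forms. O9-C7 breaks. C6-O9 rises to a double bond, and you see the aldehyde group appear. C7-C4 rises to a double bond as well. C1-C6 drops to a single bond, and C4-C2 drops to a single bond. The isopropoxy group stays on C7 throughout and ends up on the new double bond.

What shape does the saddle point take? In the optimised structure the reacting atoms form a ring of six atoms, a chair. That saddle point and the minima on both sides of it were optimised at B3LYP-D3(BJ)/def2-SVP; every other level you meet today is a single point on those geometries.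

Now the questions. How high is the barrier at the geometry's own level? And what do the other levels give for this same saddle point? Before any energy you need the convention: what follows is electronic energy at B3LYP-D3(BJ)/def2-SVP in the gas phase wherever nothing else is named, with each barrier counted from the reactant at its lowest located minimum.

For the climb from the reactant, the calculation finds a barrier of 23.1 kcal/mol in electronic energy above the reactant at its lowest located minimum at B3LYP-D3(BJ)/def2-SVP in the gas phase. For the step as a whole it yields a reaction energy in electronic energy between the separate, relaxed molecules of the two sides at B3LYP-D3(BJ)/def2-SVP in the gas phase that comes to -16.8 kcal/mol.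

Which level comes next? Take the one whose name stands closest. There you get a barrier of 25.0 kcal/mol in electronic energy above the reactant at its lowest located minimum at B3LYP/6-31G(d)//B3LYP-D3(BJ)/def2-SVP in the gas phase. As for the shift, set against B3LYP-D3(BJ)/def2-SVP, B3LYP/6-31G(d)//B3LYP-D3(BJ)/def2-SVP raises the barrier, counted from the reactant at its lowest located minimum, by 1.8 kcal/mol, both in electronic energy in the gas phase.

On to the next name. Computed there, the step has a barrier of 25.2 kcal/mol in electronic energy above the reactant at its lowest located minimum at PBE0-D3(BJ)/def2-TZVP//B3LYP-D3(BJ)/def2-SVP in the gas phase. In this case, set against B3LYP-D3(BJ)/def2-SVP, PBE0-D3(BJ)/def2-TZVP//B3LYP-D3(BJ)/def2-SVP raises the barrier, counted from the reactant at its lowest located minimum, by 2.0 kcal/mol, both in electronic energy in the gas phase.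

Keep that basis set and change the other part of the name. What is the shift now? Here, set against B3LYP-D3(BJ)/def2-SVP, ωB97X-D/def2-TZVP//B3LYP-D3(BJ)/def2-SVP raises the barrier, counted from the reactant at its lowest located minimum, by 5.9 kcal/mol, both in electronic energy in the gas phase.

One level remains. It gives the step a barrier of 29.8 kcal/mol in electronic energy above the reactant at its lowest located minimum at M06-2X/6-311+G(d,p)//B3LYP-D3(BJ)/def2-SVP in the gas phase. And the shift against the geometry's own level? For this last one, set against B3LYP-D3(BJ)/def2-SVP, M06-2X/6-311+G(d,p)//B3LYP-D3(BJ)/def2-SVP raises the barrier, counted from the reactant at its lowest located minimum, by 6.6 kcal/mol, both in electronic energy in the gas phase.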